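The question is this: which bonds have to be made and broken in `CO[C:7]1=[C:3](C)[O:6][C:2](=[O:8])[C:10]1=[O:9]>>CO[C:7]([C:3](C)=[O:6])=[C:10]=[O:9].[C-:2]#[O+:8]`, and what barrier does this step carry? As drawn, from left to right, this step is a loss of carbon monoxide from a furan-2,3-dione to an alpha-oxoketene.

Two bonds have to be broken, O6-C2 and C2-C10, and no bond forms between atoms that were apart. The reactant `CO[C:7]1=[C:3](C)[O:6][C:2](=[O:8])[C:10]1=[O:9]` is a ring of five atoms: O6, C2, C10, C7 and C3, in that order around the ring. C2 is a carbonyl carbon: it bears O8 by a double bond outside the ring, and its ring neighbours are O6 and C10. C10 is a second carbonyl carbon, with a double bond to O9, and its other ring neighbour is C7. C7 and C3 share the carbon-carbon double bond of the ring. C7 bears the methoxy group, C3 bears the methyl group, and C3 is joined to O6 by a single bond.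

With O6-C2 and C2-C10 broken, C2 and O8 leave the ring as one unit, `[C-:2]#[O+:8]`, in which C2-O8 is drawn as a triple bond. The ring is gone, and the open chain `CO[C:7](=[C:10]=[O:9])[C:3](C)=[O:6]` stays behind. In it O6-C3 rises to a double bond, which makes C3 a ketone carbon bearing the methyl group and O6. C7-C3 drops to a single bond. C10-C7 rises to a double bond, and C10 now has double bonds to both C7 and O9, the ketene unit of the chain, with the methoxy group on C7.

Electronic energies in the gas phase, barriers from the reactant at its lowest located minimum; both levels on geometries from B3LYP-D3(BJ)/def2-SVP. 33.2 kcal/mol at M06-2X/def2-TZVP, 32.0 kcal/mol at ωB97M-V/def2-TZVP: this step's barrier moves by -1.2 kcal/mol between the two. Its class, 219 steps computed alike, has a median of -1.0 kcal/mol for that change, with eight of ten from -1.5 kcal/mol to -0.4 kcal/mol: this step lies inside that span. The barrier at M06-2X/def2-TZVP with the class's median added came within 0.6 kcal/mol of the barrier at ωB97M-V/def2-TZVP in eight of ten or more of these steps: allow for as much on a next step of the class. On this step itself 33.2 kcal/mol with the median added gives 32.2 kcal/mol, 0.2 kcal/mol from the 32.0 kcal/mol at ωB97M-V/def2-TZVP: within that allowance.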